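`C[O:4][CH2:6]/[CH:8]=[CH:9]/O`

On the left, the methoxy group sits through its oxygen O4 on C6, a methylene carbon. C6 is joined to C8, and C8 carries a double bond to C9. C8 bears one hydrogen and stands between the other two carbons. C9 bears a hydroxyl group and one hydrogen, so the two oxygens are attached at the two ends of the chain C6, C8, C9. The reaction as drawn is `C[O:4][CH2:6]/[CH:8]=[CH:9]/O>>C[O:4][CH:9](O)[CH:8]=[CH2:6]`.

On the right, O4 stands on C9, which now holds both oxygens, and C6 is the methylene end of a double bond to C8. The methyl group stays on O4, and the hydroxyl group stays on C9. Reading the two sides against each other, C9-O4 forms and C6-O4 breaks. C9-C8 drops to a single bond, and C6-C8 rises to a double bond. In the transition state the reacting atoms O4, C6, C8 and C9 form a ring of four atoms.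

The calculation follows this step from the left structure to the right one, and the path runs in one stage. Energies are given in electronic energy at B3LYP-D3(BJ)/def2-SVP in the gas phase, unless something else is named, and a barrier is counted from the minimum at the reactant end of the path. Throughout, by bond order is meant the Wiberg bond order in the IAO basis, by charge the IAO charge.

Take O4 and its two carbons, C6 and C9: at 1% of the stretch of the path in which the bonds change the electronic energy at B3LYP-D3(BJ)/def2-SVP in the gas phase is 28.2 kcal/mol above the minimum at the reactant end of the path, with C9-O4 at 2.40 Å (bond order 0.04), C6-O4 at 1.49 Å (0.90).

Where does the transition state lie? The transition state comes at 44% of the stretch of the path in which the bonds change. The two forming and breaking bonds have made 47% of their change in bond order at the transition state, on average: by that measure (under 40% early, over 60% late) it is central; where it lies on the way, in per cent of the stretch, is another measure.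

C6, C8, C9 and O4 make up the ring of that transition state. How high does this ring stand above the start of the path? The calculation arrives at a barrier in electronic energy above the minimum at the reactant end of the path at B3LYP-D3(BJ)/def2-SVP in the gas phase that comes to 58.0 kcal/mol. Right beside it stands a barrier in electronic energy above the minimum at the reactant end of the path at ωB97M-V/def2-TZVP//B3LYP-D3(BJ)/def2-SVP in the gas phase that comes to 62.4 kcal/mol.

That leaves the two bonds at O4, C6-O4 and C9-O4. Do they change together or one after the other? Along the path C9-O4 lags behind C6-O4. C6-O4 is half changed at 33% of the stretch of the path in which the bonds change, while C9-O4 is half changed at 64% of that stretch.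

Return to O4, now with C9-O4 and C6-O4 in view: at 99% of the stretch of the path in which the bonds change the electronic energy at B3LYP-D3(BJ)/def2-SVP in the gas phase is 21.2 kcal/mol above the minimum at the reactant end of the path, with C9-O4 at 1.53 Å (bond order 0.87), C6-O4 at 2.60 Å (0.02).

The point at 99% of that stretch is not the path's end: its energy stands 23.1 kcal/mol above the minimum at the product end of the path. The step as a whole has a reaction energy in electronic energy between the minima at the two ends of the path at B3LYP-D3(BJ)/def2-SVP in the gas phase that comes to -1.9 kcal/mol.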